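Question: which bonds change in the step `CC(C)([C:4](O)=[O:7])[CH:6]([NH2:8])[CH2:9]C>>[H]/[N:8]=[CH:6]/C(C)(C)[C:4](O)([OH:7])[CH2:9]C`, and how far does its barrier depend on the kind of calculation?

In the reactant, a beta-amino carboxylic acid, C6 bears the amino nitrogen N8, one hydrogen and an ethyl group attached through its methylene carbon C9; C4 is the acid carbon, with the carbonyl oxygen O7 and a hydroxyl group; a quaternary carbon carrying two methyl groups joins C6 to C4. A carbon-carbon bond forms, a hydrogen-oxygen bond forms, a carbon-carbon bond breaks, a hydrogen-nitrogen bond breaks, a carbon-nitrogen single bond becomes a double bond and a carbon-oxygen double bond becomes a single bond: this pattern the step shares with the other members of its class, steps that start from one molecule, all from a public data set, all recomputed alike. The sorting looks at the changing bonds and at which of them share an atom, at nothing beyond in the molecule; the members hold up to 10 non-hydrogen atoms.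

Both sides hold the same atoms, and the step is an isomerisation in which two things change place: the ethyl group and the amino hydrogen H8. The C6-C9 bond breaks and the new C9-C4 bond forms, which carries the ethyl group from C6 onto the acid carbon. The N8-H8 bond breaks and the new O7-H8 bond forms, which carries H8 from the nitrogen onto the carbonyl oxygen. The C6-N8 bond rises to a double bond, and the C4-O7 bond drops to a single bond. At the saddle point C9, C4, O7, H8, N8 and C6 form a ring of six atoms, and the six bonds of that ring are the six bonds that change. The product is new at both ends: an imine, with C6 and N8 each bearing one hydrogen, and a geminal diol, with C4 bearing two hydroxyl groups, the ethyl group and the quaternary carbon.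

Barriers from the minimum at the reactant end of the path, in electronic energy, in the gas phase, on geometries optimised at B3LYP-D3(BJ)/def2-SVP. This step's barrier is 71.4 kcal/mol at B3LYP-D3(BJ)/def2-SVP and 76.6 kcal/mol at ωB97M-V/def2-TZVP: it moves by +5.2 kcal/mol. That move has a median of +4.8 kcal/mol in its class (60 steps computed alike) and runs from +2.3 kcal/mol to +8.0 kcal/mol in eight of ten: this step lies inside that span. What carries over to a next step computed alike is the barrier at B3LYP-D3(BJ)/def2-SVP plus the class's median, with an allowance of 3.2 kcal/mol, as an estimate of the barrier at ωB97M-V/def2-TZVP: of the steps counted, eight of ten or more bear that out. With nothing added this step's barrier at B3LYP-D3(BJ)/def2-SVP lies 5.2 kcal/mol from the one at ωB97M-V/def2-TZVP; the class's median brings it to 76.2 kcal/mol, which is 0.4 kcal/mol off: within the allowance. This step is itself among the 60 steps counted.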